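The groups at the reacting atoms can be read directly from the drawn reaction, `C=C[C:4]#[N+:1][O-:9].CC[C:3]#[C:6]C(=O)OC>>C=C[c:4]1[n:1][o:9][c:3](CC)[c:6]1C(=O)OC`. In `C=C[C:4]#[N+:1][O-:9]` the carbon C4 carries a vinyl group and is joined by a triple bond to N1, which bears a formal positive charge; N1 in turn holds O9, which bears a formal negative charge. N1 and O9 carry no other group. In `CC[C:3]#[C:6]C(=O)OC` the triple bond joins C3 and C6, and its two ends differ: C3 carries an ethyl group, and C6 carries a methyl ester group, attached through its carbonyl carbon. Neither alkyne carbon carries a hydrogen, and C4 carries none either. The double bond of the vinyl group stands next to C4, the carbonyl group next to C6, and the methylene of the ethyl group next to C3. The product `C=Cc1noc(CC)c1C(=O)OC` keeps all three groups on the same atoms.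

The step drawn here, read from left to right, is a 1,3-dipolar cycloaddition of a nitrile oxide to an alkyne.

Two bonds form, and each joins one partner to the other: C4-C6 closes between the nitrile oxide carbon and the alkyne carbon bearing the ester group, and O9-C3 closes between the oxygen and the alkyne carbon bearing the ethyl group. The orientation can therefore be read from the drawing: the ester-bearing ring carbon is bonded to C4, and the ethyl-bearing ring carbon is bonded to O9. The product ring runs C4, N1, O9, C3, C6 and back to C4. No bond of the drawing breaks. The triple bonds C4-N1 and C6-C3 of the two reactants remain links of that ring, and N1-O9 remains a link as well. The formal charges on N1 and O9 are gone in the product, which is drawn neutral. The product holds every atom of both partners. The vinyl group, the ethyl group and the ester group stand outside the ring, and none of their bonds appears among those that change. At the saddle point the reacting atoms C4, N1, O9, C3 and C6 form a ring of five atoms.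

At B3LYP-D3(BJ)/def2-SVP in the gas phase: electronic energies, counted from the complex of the two partners; a bond's progress is the share made of its change in Wiberg bond order between the path's two ends. This step's barrier is 17.7 kcal/mol and its reaction energy -76.8 kcal/mol. The saddle point in numbers: C4-C6 2.29 Å (bond order 0.23) and O9-C3 2.27 Å (bond order 0.20). 19%: so far, on the mean, the two forming bonds have come at the saddle point; over 118 steps of the class, computed alike, the median is 18%, and the middle eight tenths run from 16% to 20%: this step lies at the upper edge of that span, within a point of its end. Cut in two at their median reaction energy, -76.2 kcal/mol, these steps part so: the more downhill half has its saddle points at a median of 17%, the other half at 19%: in this class the bonds have come less far at the saddle points of the more downhill steps; this step is of the more downhill half. Beside two other classes computed alike, from the most downhill on, each with its median reaction energy and the median of how far the bonds have come at its saddle points: this step's class, 118 steps: -76.2 kcal/mol, 18%; a hetero-Diels-Alder reaction of a diene with a heterodienophile, 614 steps: -15.4 kcal/mol, 43%; a Chugaev elimination, 42 steps: +2.6 kcal/mol, 45%. In this step's class the bonds have come within 2 points of the class's median in eight of ten or more of the steps: so much to allow for on a next step of the class; less far the more downhill that next step is.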